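`c1ccc(O[C@@H]2C[C@@H:2]3[CH:5]=[CH:3][C@H:9]2[N:8]=[N:1]3)cc1`

We start with the groups on the board. C2 carries N1 and is bonded to a methylene carbon. C9 carries N8 and is bonded to the ring carbon that bears the phenoxy group. Between C2 and C9 run C5 and C3, joined by a double bond, and N1 and N8 are joined by a double bond as well. Here is the step as we draw it: `c1ccc(O[C@@H]2C[C@@H:2]3[CH:5]=[CH:3][C@H:9]2[N:8]=[N:1]3)cc1>>c1ccc(O[C@@H]2C[CH:2]=[CH:5][CH:3]=[CH:9]2)cc1.[N:1]#[N:8]`. The step drawn here, read from left to right, is a retro-Diels-Alder loss of dinitrogen from the bridged adduct of an azine and an alkene or allene. Two bonds break, C2-N1 and N8-C9, and N1 and N8 leave as dinitrogen. In the drawn products C2-C5 and C9-C3 are double bonds, C3-C5 is a single bond and N1-N8 is a triple bond. The product ring is six-membered and still holds the phenoxy group and the methylene.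

The forecaster reasoned that six electrons shift around a cycle. It concluded that the step would run in one stage through one transition state. A large driving force should place that transition state early. The forecaster argued that the C3-C5 double bond would let the electrons flow into a conjugated product and lower the barrier. The forecaster reasoned that the oxygen beta to C9 would slightly disfavour positive or radical character at C9. It expected C2-N1 to run a little ahead of N8-C9.

Now we walk along the path from the reactant end, watching C2-N1 and N8-C9. The setting, unless another is named: electronic energy, B3LYP-D3(BJ)/def2-SVP, the gas phase, with a barrier measured from the minimum at the reactant end of the path. The bond orders are of Wiberg's kind, in the IAO basis. Where does the transition state lie? The transition state comes at 25% of the stretch of the path in which the bonds change. We look at C2-N1 and N8-C9 at that point: 25% of the way along the stretch of the path in which the bonds change, the electronic energy at B3LYP-D3(BJ)/def2-SVP in the gas phase lies 6.4 kcal/mol above the minimum at the reactant end of the path; C2-N1 measures 1.82 Å (bond order 0.59), N8-C9 measures 1.82 Å (0.59).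

How high is the climb? The calculation has a barrier that comes to 9.9 kcal/mol in electronic energy above the minimum at the reactant end of the path at ωB97M-V/def2-TZVP//B3LYP-D3(BJ)/def2-SVP in the gas phase. Alongside stands a barrier that comes to 6.4 kcal/mol in electronic energy above the minimum at the reactant end of the path at B3LYP-D3(BJ)/def2-SVP in the gas phase. The blind forecast of 17.0 kcal/mol for the barrier in electronic energy above the minimum at the reactant end of the path at B3LYP-D3(BJ)/def2-SVP in the gas phase lies 10.6 kcal/mol over the calculated value. The blind forecast that the transition state would be early holds: early or late is judged here by the bond orders: on average the two breaking bonds have come 36% of their way at the transition state (early under 40%, late over 60%), which makes it early; the place on the way, in per cent of the stretch, is a second measure.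

Do C2-N1 and N8-C9 change one after the other, or together? The blind forecast that C2-N1 would change before N8-C9 along the path does not hold: along the path C2-N1 and N8-C9 change together. As for the shape of the path, the forecast that the path would run in one stage holds: along the path the bonds change in one stage.

Then we return to C2-N1 and N8-C9: 98% of the way along the stretch of the path in which the bonds change, the electronic energy at B3LYP-D3(BJ)/def2-SVP in the gas phase lies 25.0 kcal/mol below the minimum at the reactant end of the path; C2-N1 measures 2.56 Å (bond order 0.05), N8-C9 measures 2.50 Å (0.05). The path goes on beyond the point at 98% of that stretch: the energy there is still 11.9 kcal/mol above the minimum at the product end of the path. The step has a reaction energy that comes to -36.9 kcal/mol in electronic energy between the minima at the two ends of the path at B3LYP-D3(BJ)/def2-SVP in the gas phase.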